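`C[C:2]([CH3:6])=[C:7](C)[C:9](C1CC1)=[O:1]>>C[C:2](=[CH2:6])/[C:7](C)=[C:9](/C1CC1)[OH:1]`

`COC[C:9](=[O:1])[C:7](C)=[C:2](C)[CH3:6]>>COC/[C:9]([OH:1])=[C:7](\C)[C:2](C)=[CH2:6]`

Taken from left to right as drawn, each of the two reactions is a [1,5] sigmatropic shift of hydrogen from a methyl group, cis to the carbonyl group, to the oxygen of an enone or enal, giving a dienol.

One group separates the two drawings: C9 carries a cyclopropyl group in the cyclopropyl member and a methoxymethyl group in the methoxymethyl member. The left-hand side of each reaction is a ketone. Its carbonyl carbon C9 has a double bond to O1 and a single bond to C7, C7 has a double bond to C2, and C2 carries the methyl carbon C6, which bears H6. The right-hand side of each reaction is a dienol, with the former H6 now on O1 as a hydroxyl group on C9 and with C6 as a methylene end. The bond changes are the same in both members. The C6-H6 bond is lost and the O1-H6 bond forms. C9-O1 drops to a single bond and C7-C9 rises to a double bond. C2-C7 drops to a single bond and C6-C2 rises to a double bond. On the left-hand side, the varied group sits directly on C9, an atom whose bonds change, next to the carbonyl oxygen O1. On the right-hand side, it sits on C9 again, now at one end of the C7-C9 double bond and next to the hydroxyl oxygen.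

The reaction energies compared come from the single level B3LYP-D3(BJ)/def2-SVP, for the gas phase; the four numbers rest on the structures optimised at B3LYP-D3(BJ)/def2-SVP, on which the harmonic frequencies are computed at the same level; a difference of 1.0 kcal/mol or less is too close to call; above that, the lower reaction energy is the more negative or less positive one; a reaction energy is, for both members, the difference between the reactant and the product, each at its lowest located minimum, left-hand side subtracted from right-hand side; each free energy is that of ideal gases at 1 atm and 298.15 K.

The reaction energies in electronic energy are 12.1 kcal/mol (the cyclopropyl member) and 10.4 kcal/mol (the methoxymethyl member): a difference of 1.7 kcal/mol, and the methoxymethyl member lies lower.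

For the reaction energy in free energy the calculation returns 13.3 kcal/mol for the cyclopropyl member and 11.6 kcal/mol for the methoxymethyl member: a difference of 1.7 kcal/mol, and the methoxymethyl member lies lower.

Run the methoxymethyl member's reaction forwards and the cyclopropyl member's backwards, on paper: the energy of that exchange is the methoxymethyl member's reaction energy less the cyclopropyl member's.

From electronic energy to free energy, +1.2 kcal/mol is the shift of the cyclopropyl member's reaction energy and +1.2 kcal/mol that of the methoxymethyl member's; the difference is -1.7 kcal/mol both times: unchanged to the tenth.

Within the class (148 counted pairs from 120 reactions), signs aside, the median is 1.3 kcal/mol for a reaction energy's shift and 0.3 kcal/mol for a difference's change, and 0.5 kcal/mol bounds the change in eight pairs out of ten; ranking is possible in electronic energy for 89 pairs: in free energy the ranking comes out the same in 77, opposite in none, too close to call in 12; this pair is one of the pairs counted for the class.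

For one more pair from the class, estimate the difference in free energy by the one in electronic energy; eight times out of ten the two lie within 0.5 kcal/mol; the lower member stays the lower in 77 of 89 pairs that can be ranked; for a single reaction energy the median shift is 1.3 kcal/mol: at least twice a difference's 0.3 kcal/mol; agreement between the two settings is counted; the accuracy of the harmonic treatment is a separate matter.

The rule holds exactly here: the difference is the same to the tenth at both settings; the methoxymethyl member stays the lower member, in electronic energy and in free energy.

How often such an estimate holds was counted on some computed cases of the class; for further cases it may hold less often.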